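How high is the barrier for this step? I turn to the drawing to find out.

`[Rh+2:3]<-1<-2<-3<-4(<-[n:5]5c6ncccc6c(Nc6ccc(O)cc6)nc5-c5cccc(OC)[cH:1]5)([O:4]C(C(C)(C)C)=[O:2])<-[c-]5(C)[c]1(C)[c]4(C)[c]2([c]35C)C>>[Rh+2:3]<-1<-2<-3<-4<-5(<-[O:4]=C([OH:2])C(C)(C)C)(<-[c]6(C)[c]1([c-]4([c]3([c]26C)C)C)C)[c:1]1c(-c2[n:5]5c3ncccc3c(n2)Nc2ccc(cc2)O)cccc1OC`

What happens here is a carbon-hydrogen cleavage at rhodium in which a bound carboxylate takes the hydrogen. I need to read the picture with care. Arrows in the drawing mark atoms through which ligands lend electrons to the metal, and neighbouring carbons with arrows are held side-on as one unit. The origin of geometries and energies is a neural network potential named OrbMol v2.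

What sits on the metal? In the starting complex Rh3 carries pentamethylcyclopentadienyl and pivalate. N5 also holds the metal. It belongs to a pyrimidine ring fused to a pyridine ring. That pyrimidine ring carries an amino link to a phenol ring at one carbon and an aryl ring at another. On the aryl ring, C1 stands between the carbon joined to the pyrimidine ring and the carbon bearing the methoxy group. H1 sits on C1. O2 and O4 share one carbon, and a tert-butyl group sits on that same carbon. O4 sits on Rh3.

Which atoms move? In the drawing Rh3-C1 and H1-O2 form while C1-H1 breaks. The new ring has five members: Rh3, C1, two carbons and N5.

Does C1 already touch the metal? It is not drawn, but at the start C1 is in contact with Rh3. What is the overall charge, and does anything balance it? The complex carries a single positive charge in all, with no counterion.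

How far has the hydrogen travelled at the top? C1-H1 is 1.09 Å before the step and 1.31 Å at the saddle point. H1-O2 passes from 1.33 Å at the transition state to 0.98 Å after the step. How straight is its path? The angle C1-H1-O2 measures 168° in the transition structure.

Now I turn to the metal. At the transition state Rh3-C1 is 2.21 Å; it is 2.53 Å before the step and 2.04 Å after the step. Does the carboxylate stay on? Rh3-O4 comes to 2.10 Å in the transition state, against 2.05 Å before the step and 2.16 Å after the step. How do the other ligand atoms frame C1? The angle O4-Rh3-C1 measures 98° in the transition state. The angle N5-Rh3-C1 is 76° at the transition state and 78° after the step.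

Now I want the energies. OrbMol v2 was fitted to ωB97M-V/def2-TZVPD; a small network taught at that level on like steps corrected the electronic energies. What do they leave out? The electronic energies contain no zero-point energy, and a hydrogen moves in this step. Gas-phase electronic energy is meant, counted from the first minimum.

My opening question has its answer: the step faces a 6.7 kcal/mol barrier. The path started from a single initial conformer. The second minimum sits 9.1 kcal/mol below the first. Which form is my zero? The barrier starts from the form with a free carboxylate arm, not from the chelate. The remaining steps of the cycle were left out.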